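`C[C:2]([CH:7]=[CH2:5])=[C:8](N)N`

Two amino groups sit on C8, a methyl group on C2 and one hydrogen on C7, while C5 is a methylene end, in the step `C[C:2]([CH:7]=[CH2:5])=[C:8](N)N>>C[C:2]1=[CH:7][CH2:5][C:8]1(N)N`. In this step, as in every member of its class, a carbon-carbon bond forms, a carbon-carbon single bond becomes a double bond and two carbon-carbon double bonds become single bonds; the members are steps that start from one molecule, all from a public data set and recomputed here. The sorting looks at the changing bonds and at which of them share an atom, at nothing beyond in the molecule; the members hold up to 10 non-hydrogen atoms. The reactant is an open-chain conjugated diene: its four chain carbons run C5, C7, C2, C8, with one double bond in C7-C5 and the other in C8-C2. C2 and C7 are the inner carbons of that chain, and C5 and C8 are its outer ends. C8 carries no hydrogen, and each of its nitrogens carries two. The two outer ends meet: C8-C5 forms. C8-C2 drops to a single bond, C7-C5 drops to a single bond, and C2-C7 rises to a double bond. At the saddle point the reacting atoms form a ring of four atoms. The product `C[C:2]1=[CH:7][CH2:5][C:8]1(N)N` is a cyclobutene: the new ring of four carbons has its one double bond in C2-C7, with C2 bearing the methyl group and C7 one hydrogen, C5 now a ring methylene bonded to C8, and C8 a ring carbon bearing both amino groups. The geometries come from B3LYP-D3(BJ)/def2-SVP; the barriers, electronic energies in the gas phase, count from the minimum at the reactant end of the path. From B3LYP-D3(BJ)/def2-SVP to ωB97M-V/def2-TZVP this step's barrier goes from 43.1 kcal/mol to 43.0 kcal/mol: by -0.1 kcal/mol. Over 388 steps of the class, computed alike, that change has a median of +1.2 kcal/mol; its middle eight tenths run from -0.1 kcal/mol to +2.5 kcal/mol: this step lies at the lower edge of that span. Here the allowance outweighs the class's median move, +1.2 kcal/mol; what carries over to a next step computed alike is the barrier at B3LYP-D3(BJ)/def2-SVP plus the class's median, with an allowance of 1.3 kcal/mol, as an estimate of the barrier at ωB97M-V/def2-TZVP: the sum lay that near in eight of ten or more of the steps counted. This step's own two misses: 0.1 kcal/mol with nothing added, 1.3 kcal/mol with the median added (44.3 kcal/mol against 43.0 kcal/mol); the second is within the allowance; for this one step adding the median widens the miss. This step is one of the 388 steps counted.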